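Which bonds have to be made and broken in `CC(=O)[N-:6]/[N+:7](C)=[N:8]/C.c1coc([C:5]#[CH:9])c1>>CC(=O)[N:6]1[N:7](C)[N:8](C)[CH:9]=[C:5]1c1ccco1`?

Two bonds have to be made, N8-C9 and N6-C5, and each of them joins a nitrogen of one molecule to a carbon of the other. The step drawn here, read from left to right, is a 1,3-dipolar cycloaddition of an azimine to an alkyne. Let us take the molecules in turn. The left-hand partner, `C/[N:8]=[N+:7](\C)[N-:6]C(C)=O`, is an open chain of three nitrogens, N6, N7 and N8. N6 carries the formal negative charge and an acetyl group, with the carbonyl carbon bonded straight to N6. N7, in the middle of the chain, carries the formal positive charge and a methyl group. N8, at the other end, carries a methyl group and is drawn with a double bond to N7. The other partner, `[CH:9]#[C:5]c1ccco1`, is a furan ring with a terminal alkyne on the ring carbon next to the oxygen. Of the two alkyne carbons, C5 is the one bonded to the furan ring, and C9 carries a hydrogen. On the product side stands `CC(=O)[N:6]1[C:5](c2ccco2)=[CH:9][N:8](C)[N:7]1C`, a neutral molecule with a five-membered ring that runs N6, N7, N8, C9, C5 and back to N6. No bond breaks outright in this drawing. N8-N7 drops to a single bond, and C9-C5, a triple bond on the left, drops to a double bond inside the new ring. Both formal charges are gone. In the ring, the acetyl-bearing N6 stands beside the furan-bearing C5, and the methyl-bearing N8 stands beside C9, the carbon with the hydrogen.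

Only the level of the energy changes: the geometries are those of B3LYP-D3(BJ)/def2-SVP; reaction energies are differences between the separate, relaxed molecules of the two sides; the energies are electronic, in the gas phase. At B3LYP-D3(BJ)/def2-SVP this step's reaction energy is -67.3 kcal/mol; at B3LYP-D3(BJ)/def2-TZVP it is -56.7 kcal/mol, a shift of +10.6 kcal/mol. For this class (413 counted steps), shifts run from +7.8 kcal/mol to +11.4 kcal/mol in eight cases of ten, with a median of +9.5 kcal/mol; this step is among those counted and lies inside that span. On a further step of the class, add 9.5 kcal/mol to the value at B3LYP-D3(BJ)/def2-SVP, and the result estimates its reaction energy at B3LYP-D3(BJ)/def2-TZVP, with a margin of 1.9 kcal/mol, as far as that span reaches from the median; such a margin covers the move from one level to the other and says nothing of the error left at the second. Applied to this step, the rule turns -67.3 kcal/mol into -57.8 kcal/mol (plus 9.5 kcal/mol); the value computed at B3LYP-D3(BJ)/def2-TZVP is -56.7 kcal/mol; the difference, 1.1 kcal/mol, is inside the margin.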